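`C[C:9]1=[C:2](Oc2ccccc2)[CH2:5]O[CH2:3]1>>C[c:9]1[c:2](Oc2ccccc2)[cH:5]o[cH:3]1.[H][H]`

`C[C:9]1=[C:2](c2ccoc2)[CH2:5]O[CH2:3]1>>C[c:9]1[c:2](-c2ccoc2)[cH:5]o[cH:3]1.[H][H]`

One class holds both reactions shown: taken from left to right as drawn, either one is a loss of dihydrogen from a five-membered ring (a 1,4-elimination across the ring).

The single change between the two structures is the group on C2: a phenoxy group, bound through its oxygen, in the phenoxy member and a 3-furyl group, bound through a ring carbon, in the 3-furyl member. On the left-hand side of each reaction stands one molecule, with a five-membered ring made up of the ring oxygen, C3, C9, C2 and C5. C3 and C5 each carry two hydrogens and are each bonded to the ring oxygen, and C2 and C9 share the ring's double bond. On the right-hand side stand two molecules: dihydrogen and the ring compound, now a furan ring. The bond H5-H3 forms, a bond that the left-hand side lacks. The bonds H5-C5 and C3-H3 break, so C5 and C3 each keep one hydrogen. In the ring, C5-C2 rises to a double bond, C9-C3 rises to a double bond, and C2-C9 drops to a single bond. On both sides the changed group sits directly on C2, an atom whose ring bonds change. C2 is next to C5 and two bonds from C3.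

A reaction energy is, for both members, the difference between the separate, relaxed molecules of the two sides, left-hand side subtracted from right-hand side; neither the kind of energy nor the medium changes: each number is an electronic reaction energy in the gas phase; the four numbers rest on the structures optimised at B3LYP-D3(BJ)/def2-SVP; reaction energies are ranked with their signs, the more negative being the lower, and not ranked at 1.0 kcal/mol or less apart.

Taken at B3LYP-D3(BJ)/def2-SVP, the reaction energy is 15.5 kcal/mol in the phenoxy member's case and 14.3 kcal/mol in the 3-furyl member's; the difference comes to 1.2 kcal/mol, and the lower value belongs to the 3-furyl member.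

For the reaction energy at B3LYP-D3(BJ)/def2-TZVP the calculation returns 15.1 kcal/mol for the phenoxy member and 13.9 kcal/mol for the 3-furyl member: a difference of 1.2 kcal/mol, and the 3-furyl member lies lower.

The difference, the 3-furyl member's reaction energy less the phenoxy member's, is itself a reaction energy: that of a formal exchange, the 3-furyl member's reaction run forwards and the phenoxy member's run backwards.

Putting B3LYP-D3(BJ)/def2-TZVP in place of B3LYP-D3(BJ)/def2-SVP shifts the phenoxy member's reaction energy by -0.4 kcal/mol and the 3-furyl member's by -0.4 kcal/mol: the difference stays at -1.2 kcal/mol, the same to the tenth.

Within the class (213 counted pairs from 178 reactions), this change of level shifts a reaction energy by 1.0 kcal/mol and the difference within a pair by 0.1 kcal/mol, median sizes; in eight pairs out of ten the difference changes by at most 0.2 kcal/mol; 88 pairs can be ranked at B3LYP-D3(BJ)/def2-SVP, and at B3LYP-D3(BJ)/def2-TZVP the ranking is unchanged in 85, reversed in none and lost, as too close, in 3; that count includes this pair.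

For a pair of the class that was not counted, the difference at B3LYP-D3(BJ)/def2-SVP is kept as the estimate at B3LYP-D3(BJ)/def2-TZVP, with 0.2 kcal/mol either way covering eight cases out of ten; in 85 of the 88 ranked pairs the lower member stays the same; for a single reaction energy the median shift is 1.0 kcal/mol, two times the difference's 0.1 kcal/mol or more; the counts compare one setting with the other and give no verdict on either level.

In this pair the difference is the same to the tenth at both settings, within the rule's 0.2 kcal/mol; the 3-furyl member stays the lower member, at B3LYP-D3(BJ)/def2-SVP and at B3LYP-D3(BJ)/def2-TZVP.

How often such an estimate holds was counted on some computed cases of the class; for further cases it may hold less often.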